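Start with what sits on the reacting carbons. In the diene `C/[CH:3]=[CH:1]/[CH:7]=[CH:6]/Cl` a methyl group stands on C3 and a chlorine on C6, with C1 and C7 between them. In `[CH2:4]=[CH:8]C#N` the cyano group stands on C8, and C4 is a plain methylene end. The product `C[C@H:3]1[CH:1]=[CH:7][C@@H:6](Cl)[C@@H:8](C#N)[CH2:4]1` is a six-membered ring. To get there, C3-C4 forms and C6-C8 forms, so the chlorine-bearing carbon ends up next to the cyano-bearing one. C1-C7 rises to a double bond, while C3-C1, C7-C6 and C4-C8 each drop to a single bond. The reacting atoms form a ring of six atoms at the transition state, and the path is the endo one.

The forecaster reasoned that the polarity match between the two partners was only mild, so that the barrier should be an ordinary one for a cycloaddition of this kind. It reasoned that the chlorine and the cyano group meeting at one end would add to the cost. The forecaster thought that the diene would also have to pay for reaching the shape in which both ends can bond. For the reaction energy the forecaster argued that two pi bonds would be traded for two sigma bonds, which should release much energy.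

A convention comes before any number: what follows is electronic energy at ωB97M-V/def2-TZVP on geometries from B3LYP-D3(BJ)/def2-SVP in the gas phase wherever nothing else is named, with each barrier counted from the separated molecules. For this saddle point the calculation gives a 19.4 kcal/mol barrier in electronic energy above the separated molecules at ωB97M-V/def2-TZVP//B3LYP-D3(BJ)/def2-SVP in the gas phase. On the height of the climb, the blind forecast of 23.0 kcal/mol for the barrier in electronic energy above the separated molecules at ωB97M-V/def2-TZVP//B3LYP-D3(BJ)/def2-SVP in the gas phase was 3.6 kcal/mol too high. The energy of the ring closure comes out as a reaction energy of -45.4 kcal/mol in electronic energy between the separate, relaxed molecules of the two sides at ωB97M-V/def2-TZVP//B3LYP-D3(BJ)/def2-SVP in the gas phase. The blind forecast of -38.0 kcal/mol for the reaction energy in electronic energy between the separate, relaxed molecules of the two sides at ωB97M-V/def2-TZVP//B3LYP-D3(BJ)/def2-SVP in the gas phase was 7.4 kcal/mol too high.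

Now the kinds of energy, one after another. With the vibrations counted at rest, going from electronic energy to electronic energy with zero-point energy at B3LYP-D3(BJ)/def2-SVP in the gas phase raises the barrier, counted from the separated molecules, by 2.0 kcal/mol. The enthalpy of activation is the heat content of the transition state minus that of the starting molecules, thermal energy included. Here going from electronic energy to enthalpy at B3LYP-D3(BJ)/def2-SVP in the gas phase moves the barrier, counted from the separated molecules, by 1.0 kcal/mol, which counts as about the same. In free energy the same saddle point stands as a 34.5 kcal/mol barrier in free energy (harmonic, 1 atm) above the separated molecules at ωB97M-V/def2-TZVP//B3LYP-D3(BJ)/def2-SVP in the gas phase. Treating the soft vibrations differently leaves a 34.8 kcal/mol barrier in free energy (low modes after Grimme, 1 atm) above the separated molecules at ωB97M-V/def2-TZVP//B3LYP-D3(BJ)/def2-SVP in the gas phase. Changing the standard state of the harmonic value leads to a 32.6 kcal/mol barrier in free energy (harmonic, 1 M) above the separated molecules at ωB97M-V/def2-TZVP//B3LYP-D3(BJ)/def2-SVP in the gas phase.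

Then the level of theory: with the saddle point and the minima on both sides kept as optimised at B3LYP-D3(BJ)/def2-SVP, the barrier in electronic energy above the separated molecules in the gas phase comes to 13.1 kcal/mol at B3LYP-D3(BJ)/def2-SVP, 13.3 kcal/mol at B3LYP-D3(BJ)/6-31G(d), 16.5 kcal/mol at B3LYP-D3(BJ)/def2-TZVP, 18.5 kcal/mol at M06-2X/def2-TZVP and 19.4 kcal/mol at ωB97M-V/def2-TZVP.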